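`COC(=O)[C:1](C#N)=[N+:6]=[N-:8].C[C:2]#[C:4]Br`

Bonds in this step: C1-C2 forms and N8-C4 forms, and these are the two new bonds as drawn. Nothing is cleanly cut. C1-N6 drops to a single bond, and C2-C4 goes from the triple bond of the alkyne to the ring double bond.

The players are the diazo compound `COC(=O)[C:1](C#N)=[N+:6]=[N-:8]` and the bromoalkyne `C[C:2]#[C:4]Br`. In the diazo compound C1 carries the ester group and the cyano group and is joined to N6, with N8 at the open end. In the alkyne C2 bears the methyl group and C4 bears the bromine. The labelled equation is `COC(=O)[C:1](C#N)=[N+:6]=[N-:8].C[C:2]#[C:4]Br>>COC(=O)[C@:1]1(C#N)[N:6]=[N:8][C:4](Br)=[C:2]1C`. Joining C1 to C2 and N8 to C4 gives `COC(=O)[C@:1]1(C#N)[N:6]=[N:8][C:4](Br)=[C:2]1C`, where C1 ends up with four substituents. At the saddle point the reacting atoms C1, N6, N8, C4 and C2 form a ring of five atoms, and the arrangement of the ester carbonyl against the reacting C1-N6 double bond is filed as s-trans.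

Reminder to self on how the energies are set up: saddle point and minima were optimised at B3LYP-D3(BJ)/def2-SVP, and every other level is a single point on those structures. Convention for these notes: what follows is electronic energy at B3LYP-D3(BJ)/def2-SVP in the gas phase wherever nothing else is named, with each barrier counted from the separated molecules.

How high is the climb at the geometry's own level, and what does the ring closure give back? The optimisation level yields a 16.6 kcal/mol barrier in electronic energy above the separated molecules at B3LYP-D3(BJ)/def2-SVP in the gas phase. Across the step it comes to a -43.1 kcal/mol reaction energy in electronic energy between the separate, relaxed molecules of the two sides at B3LYP-D3(BJ)/def2-SVP in the gas phase.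

What does each other level make of the same saddle point? Same basis set, next level: I get a 17.1 kcal/mol barrier in electronic energy above the separated molecules at PBE0-D3(BJ)/def2-SVP//B3LYP-D3(BJ)/def2-SVP in the gas phase. As a shift, set against B3LYP-D3(BJ)/def2-SVP, PBE0-D3(BJ)/def2-SVP//B3LYP-D3(BJ)/def2-SVP moves the barrier, counted from the separated molecules, by 0.4 kcal/mol, which counts as about the same, both in electronic energy in the gas phase. Then the second basis set, which has a 19.6 kcal/mol barrier in electronic energy above the separated molecules at PBE0-D3(BJ)/def2-TZVP//B3LYP-D3(BJ)/def2-SVP in the gas phase. Here, set against B3LYP-D3(BJ)/def2-SVP, PBE0-D3(BJ)/def2-TZVP//B3LYP-D3(BJ)/def2-SVP raises the barrier, counted from the separated molecules, by 3.0 kcal/mol, both in electronic energy in the gas phase. Next in line is a 25.0 kcal/mol barrier in electronic energy above the separated molecules at M06-2X/def2-TZVP//B3LYP-D3(BJ)/def2-SVP in the gas phase. For this one, set against B3LYP-D3(BJ)/def2-SVP, M06-2X/def2-TZVP//B3LYP-D3(BJ)/def2-SVP raises the barrier, counted from the separated molecules, by 8.4 kcal/mol, both in electronic energy in the gas phase. Remaining entry: set against B3LYP-D3(BJ)/def2-SVP, ωB97X-D/def2-TZVP//B3LYP-D3(BJ)/def2-SVP raises the barrier, counted from the separated molecules, by 8.8 kcal/mol, both in electronic energy in the gas phase.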